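`C1CO[B:6]([CH2:8][C:2]#[CH:9])O1.Fc1cc(F)cc([CH:4]=[O:3])c1`

The ring we put on the board is the ring of six reacting atoms at the saddle point: C4, O3, B6, C8, C2 and C9, taken in turn. Here is the step it belongs to: `C1CO[B:6]([CH2:8][C:2]#[CH:9])O1.Fc1cc(F)cc([CH:4]=[O:3])c1>>Fc1cc(F)cc([C@H:4]([CH:9]=[C:2]=[CH2:8])[O:3][B:6]2OCCO2)c1`.

Let us read the left side. Boron B6 sits in a five-membered ring with two oxygens and carries the methylene carbon C8. C8 is joined to C2, and C2 is triply bonded to the terminal carbon C9. The partner is an aldehyde, with its carbon C4 on a benzene ring that bears two fluorines. Now the right side. C9-C4 forms and B6-O3 forms, while C8-B6 breaks. C2-C8 rises to a double bond, O3-C4 drops to a single bond, and C9-C2, triple on the left, is drawn double on the right.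

The step drawn here, read from left to right, is a propargylboration of an aldehyde, in which the far end of the triple bond takes the carbonyl carbon over a ring of six.

The saddle point and the minima on both sides are optimised at B3LYP-D3(BJ)/def2-SVP, and every other level is a single point on those geometries. How high is the barrier at each level? And how far apart do the numbers lie?

We fix our convention: what follows is electronic energy at B3LYP-D3(BJ)/def2-SVP in the gas phase, with each barrier counted from the separated molecules, wherever nothing else is named. We start the column on the board with a barrier of 4.9 kcal/mol in electronic energy above the separated molecules at B3LYP-D3(BJ)/def2-SVP in the gas phase. Beside it we write a barrier of 14.1 kcal/mol in electronic energy above the separated molecules at B3LYP/def2-SVP//B3LYP-D3(BJ)/def2-SVP in the gas phase. A change of basis set comes next, and there the calculation has a barrier of 4.7 kcal/mol in electronic energy above the separated molecules at B3LYP-D3(BJ)/6-31G(d)//B3LYP-D3(BJ)/def2-SVP in the gas phase. The remaining entry, with another functional and another basis set, is a barrier of 10.2 kcal/mol in electronic energy above the separated molecules at M06-2X/def2-TZVP//B3LYP-D3(BJ)/def2-SVP in the gas phase.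

What about the two ends of the step? We note a -42.4 kcal/mol reaction energy in electronic energy between the separate, relaxed molecules of the two sides at B3LYP-D3(BJ)/def2-SVP in the gas phase. Next to it stands a -36.7 kcal/mol reaction energy in electronic energy between the separate, relaxed molecules of the two sides at B3LYP/def2-SVP//B3LYP-D3(BJ)/def2-SVP in the gas phase. The change of basis set brings a -42.7 kcal/mol reaction energy in electronic energy between the separate, relaxed molecules of the two sides at B3LYP-D3(BJ)/6-31G(d)//B3LYP-D3(BJ)/def2-SVP in the gas phase. The remaining entry is a -41.6 kcal/mol reaction energy in electronic energy between the separate, relaxed molecules of the two sides at M06-2X/def2-TZVP//B3LYP-D3(BJ)/def2-SVP in the gas phase.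

Now we set each barrier against the level of the geometries, taking the columns as we wrote them. Starting at the second column, in electronic energy in the gas phase, the change from B3LYP-D3(BJ)/def2-SVP to B3LYP/def2-SVP//B3LYP-D3(BJ)/def2-SVP raises the barrier, counted from the separated molecules, by 9.2 kcal/mol. For the change of basis set, in electronic energy in the gas phase, the change from B3LYP-D3(BJ)/def2-SVP to B3LYP-D3(BJ)/6-31G(d)//B3LYP-D3(BJ)/def2-SVP moves the barrier, counted from the separated molecules, by 0.2 kcal/mol: the two values count as about the same. And in the remaining column, in electronic energy in the gas phase, the change from B3LYP-D3(BJ)/def2-SVP to M06-2X/def2-TZVP//B3LYP-D3(BJ)/def2-SVP raises the barrier, counted from the separated molecules, by 5.3 kcal/mol.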